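Take `C1CC[S:2]C1.C[C:5](=[O:1])[O:6][OH:7]>>C1CC[S:2](=[O:7])C1.C[C:5]([OH:1])=[O:6]` and name the bonds that have to be made and broken: S2-O7 forms, H7-O1 forms, O7-H7 breaks, O7-O6 breaks. As drawn, from left to right, this step is an oxidation of a sulfide or thiophene at sulfur by a peracid. What are the two molecules? On the left stands `C1CC[S:2]C1`, a saturated five-membered ring of four carbons and one sulfur, S2. What sits at S2? Two ring carbons, each a methylene group, and nothing else: the ring has no substituent, and no atom in it carries a formal charge. Its partner is the peracid `C[C:5](=[O:1])[O:6][OH:7]`. Read that molecule from the methyl end: the methyl group sits on C5, C5 carries O1 by a double bond and O6 by a single bond, O6 is joined to O7, and O7 carries H7. There are two oxygens in a row, O6 and O7, and H7 is the one hydrogen on oxygen.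

Which oxygen does the sulfur take? O7, the end of the chain, the atom that bears H7. S2-O7 forms and O7-O6 breaks. Where does H7 end up? O7-H7 breaks and H7-O1 forms, which puts H7 on the oxygen drawn as the carbonyl oxygen of the peracid. Two further bonds change without being made or broken, and both belong to C5: C5-O1 drops to a single bond, and O6-C5 rises to a double bond.

What is new on the right? In `C1CC[S:2](=[O:7])C1` the five-membered ring is intact, and S2 now bears O7 beside its two ring carbons. In `C[C:5]([OH:1])=[O:6]`, acetic acid, O1 and H7 make up a hydroxyl group on C5, and O6 is the carbonyl oxygen.

B3LYP-D3(BJ)/def2-SVP for energies, geometries and harmonic frequencies alike, ideal gases at 298.15 K and 1 atm each; in this class two molecules meet at the saddle point, and barriers count from the separated molecules. Added here are the changes in zero-point energy and thermal enthalpy and the entropy term, which is minus the temperature times the change in entropy. This reaction's barrier: 2.8 kcal/mol in electronic energy, 13.4 kcal/mol in free energy; the correction is +10.6 kcal/mol. Two molecules become one unit at the saddle point, so free motion turns into vibration: the entropy term alone comes to +10.6 kcal/mol. Four in five of 69 counted reactions of the class show a correction from +9.8 kcal/mol to +11.9 kcal/mol, median +10.5 kcal/mol; here it lies inside that range. Adding 10.5 kcal/mol to the electronic barrier of each of these reactions gave the one in free energy to within 1.4 kcal/mol in at least four cases in five: the margin to keep. 2.8 kcal/mol plus 10.5 kcal/mol makes 13.3 kcal/mol; computed: 13.4 kcal/mol; the gap, 0.1 kcal/mol, lies inside the margin.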